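Bonds to make and break, with their labels taken from this drawing: `C[C:5]1=[CH:6][CH:2]=[CH:4]C1.N#C[C:8]#[CH:1]>>C[C@:5]12C[C@H:4]([CH:2]=[CH:6]1)[C:8](C#N)=[CH:1]2`. As drawn, from left to right, this step is a Diels-Alder reaction with an alkyne as the dienophile.

Two bonds form, C5-C1 and C4-C8, and no bond breaks outright. Everything else is a change of bond order within the two molecules.

One molecule, `C[C:5]1=[CH:6][CH:2]=[CH:4]C1`, is a methylcyclopentadiene, a five-membered carbon ring. Its two double bonds are C5-C6 and C2-C4, joined through the single bond C6-C2. The fifth ring atom is an unlabelled methylene carbon, linking C4 back to C5. The ends of the diene are C5 and C4. C5 carries the methyl group and no hydrogen, while C4, C2 and C6 carry one hydrogen each.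

The other molecule, `[CH:1]#[C:8]C#N`, is cyanoacetylene. Its triple bond is C1-C8: C1 is the terminal carbon with one hydrogen, and C8 carries the cyano group.

The pairing as drawn joins the methyl-bearing end of the diene, C5, to the hydrogen-bearing alkyne carbon, C1. The other end of the diene, C4, joins the cyano-bearing carbon, C8. In the same step, C5-C6 drops to a single bond, C2-C4 drops to a single bond, C6-C2 rises to a double bond, and C1-C8 drops to a double bond.

The product, `C[C@@:5]12[CH:6]=[CH:2][C@@H:4](C1)[C:8](C#N)=[CH:1]2`, is a bicycle with C5 and C4 as bridgeheads. Three links connect them: the methylene carbon, the double bond C6-C2 and the double bond C1-C8. C5 now bears four carbon neighbours, one of them the methyl carbon, and C4 keeps its hydrogen. Both bridgeheads are drawn as stereocentres.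

Both barriers count from the separated molecules, at B3LYP-D3(BJ)/def2-SVP in the gas phase, with geometries and harmonic frequencies of that level; in this class two molecules meet at the saddle point. Zero-point energy is what a molecule's vibrations keep at absolute zero; a barrier takes in its change from starting point to saddle point. In electronic energy 10.2 kcal/mol, with zero-point energy 11.5 kcal/mol: this reaction's correction comes to +1.3 kcal/mol. 78 reactions counted for the class: a median correction of +1.0 kcal/mol, four in five between +0.6 kcal/mol and +1.2 kcal/mol. Adding 1.0 kcal/mol to the electronic barrier of each of these reactions gave the one with zero-point energy to within 0.4 kcal/mol in at least four cases in five: the margin to keep. For this reaction the sum is 11.2 kcal/mol, the computed barrier 11.5 kcal/mol: a gap of 0.3 kcal/mol, inside the margin.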